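The forecaster could see the two reactants, the product and the list of bonds that change. It could see no calculated energy and no calculated length. The step as drawn is `C(=C\C1CCC(F)(F)CC1)/[c:6]1[cH:4][c:3](NC(C=C)=O)c(c2CCOc21)F.[CH3:8]>>C=CC(=O)N[C:3]1[C@@H:4]([C:6](/C=C/C2CCC(F)(F)CC2)C2=C(C=1F)CCO2)[CH3:8]`. The step is an attack of a small carbon radical on a ring carbon of a six-membered aromatic ring. In the substrate, C4 is a ring carbon that carries hydrogen and lies between C3 and C6. C3 bears the acrylamide nitrogen, and C6 bears the alkenyl group. The ring also has a fluorine on the carbon beside C3 and a fused five-membered ring that holds oxygen. In the product, C4 carries the methyl carbon C8, and the unpaired electron is drawn on C6. The one bond drawn as new is C4-C8.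

The forecaster reasoned that attack at C4 would place spin on C6 and carry it into the alkenyl double bond. It judged this the main lowering effect. It expected the nitrogen on C3 to add some stabilisation through its lone pair. Polar effects should be small for a methyl radical. The two substituted neighbours of C4 should add only slight hindrance. The forecaster concluded that the barrier should lie below that of methyl addition to an unsubstituted ring. The forecaster reasoned that an exothermic radical addition should have an early transition state with C4-C8 only partly formed.

Energies are gas-phase electronic energy, counted from the separated molecules. The neural network potential OrbMol v2 produced both geometries and energies.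

Overall, the calculation yields a reaction energy of -23.9 kcal/mol between the isolated, relaxed molecules of both sides. The height of the step comes out as a 4.5 kcal/mol barrier. The blind forecast of 7.0 kcal/mol for the barrier lies 2.5 kcal/mol over the calculated value. A single initial conformer stands behind the barrier.

The geometry comes next, and two ring bonds meet at the carbon under attack. The optimised structures give C4-C6 at 1.40 Å at the reactant end and C3-C4 at 1.39 Å at the path's reactant end. Beside these stand C4-C6 at 1.42 Å at the transition state and C3-C4 at 1.41 Å at the saddle point. The same two bonds show C4-C6 of length 1.51 Å in the path's last minimum and C3-C4 at 1.51 Å in the path's last minimum.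

For the new bond, the computed structures have C4-C8 measuring 1.55 Å at the path's end. Its counterpart is C4-C8 at 2.23 Å at the saddle. The guess of 2.32 Å for C4-C8 is 0.09 Å longer than the calculated value. The potential stands in for ωB97M-V in def2-TZVPD. The energy of the separated reactants was raised by four tenths of a kcal/mol, a correction fitted to DFT on related steps.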